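Read as drawn, the step `C[CH:4](C/[CH:9]=[CH:2]\O)[CH:7]=O>>C[CH:4]1C[CH:9]1[CH:2](O)[CH:7]=O` places a formyl group and an enol in one open chain. C4 bears a methyl group, a hydrogen, the formyl carbon C7 and a methylene group. That methylene group links C4 to C9, and C9 is the inner carbon of the carbon-carbon double bond C2-C9. C2, the outer carbon of that double bond, bears the hydroxyl group and a hydrogen. C7 bears the formyl oxygen and a hydrogen. What is called its class here: steps of two public data sets, computed anew, whose bonds form, break and change in order between the same elements and in the same pattern as this one's.

Four carbons take part in the step: C2, C4, C7 and C9. Two bonds form, one breaks, and a fourth changes in order. The bond C4-C7 breaks, and this takes the formyl group off C4. The bond C7-C2 forms, and this attaches that group to the enol carbon that holds the hydroxyl group. The bond C4-C9 forms between the two carbons that flank the methylene group. The bond C2-C9 drops to a single bond. Neither oxygen atom takes part in a bond that changes: the hydroxyl group stays on C2, the formyl group keeps its carbon-oxygen double bond, and the methyl group stays on C4. As drawn, each hydrogen stays on its carbon. At the saddle point the reacting atoms form a ring of four atoms, C4, C7, C2 and C9.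

The product `C[CH:4]1C[CH:9]1[CH:2](O)[CH:7]=O` holds a cyclopropane ring made of C4, the methylene carbon and C9. C2, now a saturated carbon outside that ring and attached to C9, bears the hydroxyl group, a hydrogen and the formyl group.

Both barriers are electronic energies in the gas phase, counted from the minimum at the reactant end of the path, on geometries from B3LYP-D3(BJ)/def2-SVP. This step's barrier reads 75.6 kcal/mol at B3LYP/def2-SVP and 75.4 kcal/mol at B3LYP-D3(BJ)/def2-SVP, a move by -0.2 kcal/mol. That move has a median of -0.5 kcal/mol in its class (256 steps computed alike) and runs from -1.8 kcal/mol to +0.2 kcal/mol in eight of ten: this step lies inside that span. The class's median move, -0.5 kcal/mol, is small: what counts on a next step of this class computed alike is the allowance: the barrier at B3LYP/def2-SVP with the median added came within 1.3 kcal/mol of the barrier at B3LYP-D3(BJ)/def2-SVP in eight of ten or more of these steps. For this step too the sum came within the allowance: 75.1 kcal/mol, 0.3 kcal/mol from its barrier at B3LYP-D3(BJ)/def2-SVP; without the median added the miss is 0.2 kcal/mol; this step is one of the 256 steps counted.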